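Notes to self on this step: `C[NH:1][C@@H:7](O)[C:8](N)=[C:3](N)N>>C[NH:1][C:3](N)(N)/[C:8](N)=[CH:7]\O`.

The forecaster thought of a migration on seeing these structures: N1 would leave C7 and attach to C3, and the double bond would move along the carbon chain. Reading the drawing, N1-C3 forms and C7-N1 breaks. C8-C3 drops to a single bond and C7-C8 rises to a double bond. C7 carries the hydroxyl group, C8 carries one amino group, and C3 carries two amino groups.

The forecaster reasoned that the shift would have to lean heavily on ionic character in a four-membered arrangement of N1, C7, C8 and C3. It argued that stretching C7-N1 should open a delocalised allylic cation. The oxygen lone pairs would stabilise one end of that cation, and the lone pairs of the two amino nitrogens would stabilise the other. The forecaster pictured N1 as a reasonable leaving group from C7 and a good nucleophile toward C3. It expected a polarised transition state with N1 roughly midway between the two carbons and weakly bonded to both. The forecaster reasoned that this stabilisation should lower the barrier, while the four-membered arrangement and poor overlap should still exact a price. It assumed that the two ends of the step should lie close in energy, and it concluded that the transition state should be central. It expected C7-N1 and N1-C3 to be stretched to similar lengths, with N1-C3 slightly the longer since attack should trail departure.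

Now the calculation, starting with the mode that carries N1 across. The top of the path comes with a single imaginary frequency of 481i cm-1. C7-N1 makes up 98% of the stretching of the two forming and breaking bonds in the imaginary mode, and N1-C3 makes up 2% of the stretching of the two forming and breaking bonds in the imaginary mode.

Before any energy: energies are given in electronic energy at ωB97M-V/def2-TZVP//B3LYP-D3(BJ)/def2-SVP in the gas phase, unless something else is named, and a barrier is counted from the minimum at the reactant end of the path. How high is the climb? Keeping the structures of the saddle point and of the minima on both sides as B3LYP-D3(BJ)/def2-SVP gave them, the barrier in electronic energy above the minimum at the reactant end of the path in the gas phase is 68.2 kcal/mol at B3LYP-D3(BJ)/def2-SVP, 68.5 kcal/mol at M06-2X/def2-TZVP and 66.1 kcal/mol at ωB97M-V/def2-TZVP. The blind forecast of 32.0 kcal/mol for the barrier in electronic energy above the minimum at the reactant end of the path at ωB97M-V/def2-TZVP//B3LYP-D3(BJ)/def2-SVP in the gas phase lies 34.1 kcal/mol under the calculated value. Next comes a reaction energy in electronic energy between the minima at the two ends of the path at ωB97M-V/def2-TZVP//B3LYP-D3(BJ)/def2-SVP in the gas phase that comes to 7.3 kcal/mol. At this level the step is more uphill than the forecaster assumed.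

Now the geometry, one bond at a time. For the new bond, the optimised structures have N1-C3 at 1.48 Å at the product end of the path and N1-C3 at 1.58 Å at the transition state. The forecast of 2.12 Å for N1-C3 is 0.54 Å longer than the calculated value. On the C7 side, the optimised structures have C7-N1 at 1.47 Å at the reactant end of the path and C7-N1 at 1.88 Å at the transition state. The forecast of 2.05 Å for C7-N1 is 0.17 Å longer than the calculated value. Side by side, C7-N1 at the transition state, 1.88 Å, is longer than N1-C3, 1.58 Å.

How far has each bond come? Bond orders are Wiberg bond orders in the IAO basis and charges are IAO charges, at B3LYP-D3(BJ)/def2-SVP. The two bonds to N1 show a bond order of 0.81 for N1-C3 at the transition state and a bond order of 0.52 for C7-N1. The carbon chain shows a bond order of 0.97 for C8-C3 and a bond order of 1.19 for C7-C8. The migrating nitrogen carries -0.40 e on N1 at the reactant end of the path and -0.27 e on N1 at the transition state. Its new partner carries 0.23 e on C3 at the reactant end of the path and 0.31 e on C3 at the transition state. Its old partner carries 0.18 e on C7 at the reactant end of the path and 0.22 e on C7 at the transition state.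

Progress along the path is the last thing to note. N1-C3 has covered 84% of the way to its product bond order, and C7-N1 has covered 47% of the way to its product bond order. On average the two forming and breaking bonds stand at 65% of their change in bond order. Along the path N1-C3 changes before C7-N1, and the path runs in two stages through a single transition state, with no minimum between them. The guess that attack would trail departure, with N1-C3 the longer bond, does not hold. The blind forecast that the transition state would be central does not hold: the saddle point is late.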